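Let us begin at the reactant end of the path, with the open chain on the left of this reaction: `CC(=O)N[C:9](/[CH:4]=[CH:5]\[CH:2]=[CH2:6])=[CH2:1]>>CC(=O)N[C:9]1=[CH:4][CH:5]=[CH:2][CH2:6][CH2:1]1`. The step drawn here, read from left to right, is a 6 pi electrocyclic ring closure.

Read the chain with me, atom by atom. C1 is a methylene end, doubly bonded to C9. C9 carries the nitrogen of the amide group and is also joined to C4. C4 is doubly bonded to C5, C5 is joined to C2, and C2 is doubly bonded to C6, the second methylene end. So you have three carbon-carbon double bonds in a row, with one single bond between each neighbouring pair.

What does the right-hand side ask of these atoms? C6 and C1 are now bonded to each other, so a ring closes, and the new bond C6-C1 is the one bond that forms. Count around the drawn ring and you get six members. The rest is a shift of double bonds. C2-C5 rises to a double bond, and C4-C9 rises to a double bond. C6-C2 drops to a single bond, C5-C4 drops to a single bond, and C9-C1 drops to a single bond. What about the amide group? It stands on C9 on both sides of the arrow, unchanged as drawn. And the hydrogens? Count them on each labelled carbon and you find the same number left and right, so no hydrogen shifts in this step.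

Now we walk the path, and you need two conventions for that. Energies are given in electronic energy at B3LYP-D3(BJ)/def2-SVP in the gas phase, unless something else is named, and a barrier is counted from the minimum at the reactant end of the path. Charges are IAO charges and bond orders are Wiberg bond orders in the IAO basis.

Take C6-C1. Where do C6 and C1 stand near the start of the stretch? 2% into the stretch of the path in which the bonds change, the electronic energy at B3LYP-D3(BJ)/def2-SVP in the gas phase stands at 8.6 kcal/mol above the minimum at the reactant end of the path; C6-C1 is 2.79 Å long (bond order 0.07).

Where along the stretch does the transition state lie? The transition state lies at 46% of the stretch of the path in which the bonds change, and judged by how far the bond changes have come, the transition state is early. How high is that saddle point? The climb comes out as a barrier in electronic energy above the minimum at the reactant end of the path at B3LYP-D3(BJ)/def2-SVP in the gas phase that comes to 18.7 kcal/mol. Beside it stands a barrier in electronic energy above the minimum at the reactant end of the path at ωB97M-V/def2-TZVP//B3LYP-D3(BJ)/def2-SVP in the gas phase that comes to 22.0 kcal/mol. How many stages does the path have? The path has a single stage. At what point is C6-C1 halfway through its change? C6-C1 is half changed at 53% of the stretch of the path in which the bonds change.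

Look at C6-C1 once more. 73% into the stretch of the path in which the bonds change, the electronic energy at B3LYP-D3(BJ)/def2-SVP in the gas phase stands at 9.0 kcal/mol above the minimum at the reactant end of the path; C6-C1 is 1.97 Å long (bond order 0.79). At 73% of that stretch the path is not yet at its end: the energy there lies 36.0 kcal/mol above the minimum at the product end of the path. The step as a whole carries a -27.0 kcal/mol reaction energy in electronic energy between the minima at the two ends of the path at B3LYP-D3(BJ)/def2-SVP in the gas phase.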